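`CCO[C:4]([O:1][CH2:7][CH:5]=[CH2:9])=[CH2:2]`

Six atoms take part, and at the saddle point they form a ring of six atoms in a boat shape: O1, C4, C2, C9, C5 and C7. What must be known before any energy is asked for? Which bonds change. The reactant `CCO[C:4]([O:1][CH2:7][CH:5]=[CH2:9])=[CH2:2]` carries an allyl group on O1 and a terminal methylene, C2, double-bonded to C4; the ethoxy group on C4 is left as it is. In the product `CCO[C:4](=[O:1])[CH2:2][CH2:9][CH:5]=[CH2:7]` C2 is joined to C9, and O1 is no longer joined to C7. So one bond, C2-C9, forms and one bond, O1-C7, breaks. Around them the double bonds change places. C4-O1 rises to a double bond, and so does C7-C5. C2-C4 drops to a single bond, and so does C5-C9. The whole step is `CCO[C:4]([O:1][CH2:7][CH:5]=[CH2:9])=[CH2:2]>>CCO[C:4](=[O:1])[CH2:2][CH2:9][CH:5]=[CH2:7]`.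

A sceptic then asks what a barrier for this step means. Counted from where, in which kind of energy, at which level? For what follows, the level is B3LYP-D3(BJ)/def2-SVP in the gas phase and the energies are given in electronic energy, unless something else is named; a barrier is counted from the reactant at its lowest located minimum. The saddle point and the minima on both sides were optimised at that level, and every other level named below is a single point on those structures.

How high is the barrier at the geometry's own level? The answer is a barrier in electronic energy above the reactant at its lowest located minimum at B3LYP-D3(BJ)/def2-SVP in the gas phase that comes to 22.5 kcal/mol. What does the same saddle point give when only the basis set is exchanged? The single points yield a barrier in electronic energy above the reactant at its lowest located minimum at B3LYP-D3(BJ)/6-31G(d)//B3LYP-D3(BJ)/def2-SVP in the gas phase that comes to 20.5 kcal/mol. And with another functional and another basis set? Here the calculation finds a barrier in electronic energy above the reactant at its lowest located minimum at ωB97M-V/def2-TZVP//B3LYP-D3(BJ)/def2-SVP in the gas phase that comes to 27.6 kcal/mol.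

Next, what do the three levels say about the two ends of the step? At the geometry's own level the result is a reaction energy of -35.9 kcal/mol in electronic energy between the separate, relaxed molecules of the two sides at B3LYP-D3(BJ)/def2-SVP in the gas phase. The second level has a reaction energy of -37.3 kcal/mol in electronic energy between the separate, relaxed molecules of the two sides at B3LYP-D3(BJ)/6-31G(d)//B3LYP-D3(BJ)/def2-SVP in the gas phase. The third level has a reaction energy of -36.4 kcal/mol in electronic energy between the separate, relaxed molecules of the two sides at ωB97M-V/def2-TZVP//B3LYP-D3(BJ)/def2-SVP in the gas phase.

What remains is the size and direction of each shift in the barrier, taken in the same order of levels. For the exchanged basis set, set against B3LYP-D3(BJ)/def2-SVP, B3LYP-D3(BJ)/6-31G(d)//B3LYP-D3(BJ)/def2-SVP lowers the barrier, counted from the reactant at its lowest located minimum, by 2.0 kcal/mol, both in electronic energy in the gas phase. For the remaining level, set against B3LYP-D3(BJ)/def2-SVP, ωB97M-V/def2-TZVP//B3LYP-D3(BJ)/def2-SVP raises the barrier, counted from the reactant at its lowest located minimum, by 5.1 kcal/mol, both in electronic energy in the gas phase.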